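Let us stand at the reactant end of the path, where every bond is still as drawn, and simply look at what you have in front of you: `[H]/[O+:9]=[C-:3]/[CH:8](O)/[C:7](N)=C\C`. C3 carries a formal negative charge and is drawn with a double bond to O9, which bears a hydrogen and a formal positive charge. C3 is joined to C8, the carbon that holds a hydroxyl group and one hydrogen. C8 in turn is joined to C7, the carbon with the amino group and a double bond out to the propenyl end.

Now look at where you have to arrive: `C/C=[C:7](N)\[C:3]([OH:9])=[CH:8]\O`. What has moved? The whole aminoalkenyl group. In the product C7 is attached to C3, and C8 no longer holds it. So the new bond C3-C7 forms, and C7-C8 breaks. C3-O9 drops to a single bond, and C3-C8 rises to a double bond. Count the atoms that take part in the shift: C3, C7 and C8, a ring of three atoms at the transition state.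

That leaves you with questions. Where on the path does the transition state lie? How high is it? How do the two bonds to C7 stand at each end of the journey?

Two conventions, and then we walk. On bond orders, the bond orders are of Wiberg's kind, in the IAO basis. On energies, energies are given in electronic energy at B3LYP-D3(BJ)/def2-SVP in the gas phase, unless something else is named, and a barrier is counted from the minimum at the reactant end of the path.

Start where the stretch opens, and keep your eye on C7 and its two partners. The calculation gives this much for the molecule there: 1% into the stretch of the path in which the bonds change, the electronic energy at B3LYP-D3(BJ)/def2-SVP in the gas phase stands at 3.4 kcal/mol above the minimum at the reactant end of the path; C3-C7 is 2.15 Å long (bond order 0.14), C7-C8 is 1.56 Å long (0.88).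

Next, where is the top? According to the calculation, the transition state lies at 29% of the stretch of the path in which the bonds change. What does the three-membered ring look like at that place? In the calculation, 29% into the stretch of the path in which the bonds change, the electronic energy at B3LYP-D3(BJ)/def2-SVP in the gas phase stands at 13.8 kcal/mol above the minimum at the reactant end of the path; C3-C7 is 1.79 Å long (bond order 0.53), C7-C8 is 1.75 Å long (0.58). Look at the two lengths and the two bond orders side by side for yourself.

How far along is each bond's own change? The calculation finds that C3-C7 reaches half of its change at 30% of the stretch of the path in which the bonds change, and that C7-C8 reaches half of its change at 36% of that stretch. Is there any pause on the way? The calculation says that the path runs in one stage.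

So how high is the climb? From the geometry's own level the calculation gives a barrier of 13.8 kcal/mol in electronic energy above the minimum at the reactant end of the path at B3LYP-D3(BJ)/def2-SVP in the gas phase. With the second method on the same geometries it gives a barrier of 16.1 kcal/mol in electronic energy above the minimum at the reactant end of the path at ωB97M-V/def2-TZVP//B3LYP-D3(BJ)/def2-SVP in the gas phase.

Now walk on past the top to the far end of the stretch and look once again at C7, at the carbon it has joined and at the carbon it has left. The calculation finds that 98% into the stretch of the path in which the bonds change, the electronic energy at B3LYP-D3(BJ)/def2-SVP in the gas phase stands at -22.2 kcal/mol above the minimum at the reactant end of the path; C3-C7 is 1.49 Å long (bond order 0.99), C7-C8 is 2.25 Å long (0.04).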